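Question: in the step that joins this azimine to vinyl acetate, which bonds change, what does each reacting atom carry, and what barrier does the calculation give?

In the reaction as drawn, `COC(=O)[N-:4]/[N+:1](C)=[N:5]/C.CC(=O)O[CH:2]=[CH2:8]>>COC(=O)[N:4]1[N:1](C)[N:5](C)[C@H:2](OC(C)=O)[CH2:8]1`, a methoxycarbonyl group sits on N4, a methyl group on N1, another methyl group on N5 and an acetoxy group on C2, while C8 is a methylene end. The step drawn here, read from left to right, is a 1,3-dipolar cycloaddition of an azimine to an alkene.

The azimine `C/[N:5]=[N+:1](\C)[N-:4]C(=O)OC` is an open chain of three nitrogen atoms, N4, N1 and N5, with N1 in the middle. N4 bears the formal negative charge and N1 the formal positive charge. A single bond joins N1 to N4, and a double bond joins N1 to N5. The alkene `[CH2:8]=[CH:2]OC(C)=O` has its double bond between C2 and C8. C2 carries one hydrogen atom and the oxygen atom of the acetate, and C8 carries two hydrogen atoms.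

Two bonds form in this step. N5-C2 forms between the methyl-bearing end of the nitrogen chain and the acetoxy-bearing carbon. N4-C8 forms between the end with the methoxycarbonyl group and the methylene carbon. N5-N1 drops to a single bond, and C2-C8 drops to a single bond. No bond breaks in the step as drawn.

The product `COC(=O)[N:4]1[CH2:8][C@@H:2](OC(C)=O)[N:5](C)[N:1]1C` holds a new saturated ring of five atoms, N4, N1, N5, C2 and C8, with three nitrogen atoms in a row and no formal charges. C2 is now a stereocentre that bears the acetoxy group, one hydrogen atom, N5 and C8.

Counted from the separated molecules: electronic energies, gas phase, geometries from B3LYP-D3(BJ)/def2-SVP throughout. The transition state computed for this step is the endo one. At B3LYP-D3(BJ)/def2-SVP this step's barrier is 5.9 kcal/mol, at B3LYP-D3(BJ)/def2-TZVP 13.6 kcal/mol: a move by +7.7 kcal/mol. That move has a median of +6.4 kcal/mol in its class (162 steps computed alike) and runs from +4.5 kcal/mol to +7.8 kcal/mol in eight of ten: this step lies inside that span. In eight of ten or more of these steps the class's median, added to the barrier at B3LYP-D3(BJ)/def2-SVP, gave the barrier at B3LYP-D3(BJ)/def2-TZVP to within 1.9 kcal/mol: on a next step of the class computed alike allow for that much. For this step too the sum came within the allowance: 12.3 kcal/mol, 1.3 kcal/mol from its barrier at B3LYP-D3(BJ)/def2-TZVP; taken as it is, the barrier at B3LYP-D3(BJ)/def2-SVP misses that at B3LYP-D3(BJ)/def2-TZVP by 7.7 kcal/mol; this step is itself among the 162 steps counted.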